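The bonds to account for in `C1=C[C@H]2[C@@H](N(C)CCC=C(c3sccc3C)c3sccc3C)[CH:6][C@@H]1C2.O(C)C([CH:7]=[CH2:2])=O>>c1sc(C(c2sccc2C)=CCCN(C)[C@H]2[C@@H:6]([CH2:2][CH:7]C(OC)=O)[C@@H]3C[C@H]2C=C3)c(c1)C` are C6-C2, a new bond, and C2-C7, which turns into a single bond. As drawn, the step is an attack of a carbon radical on an alkene with an acceptor group. The radical carbon C6 bears one hydrogen and belongs to a bicyclic skeleton with a one-carbon bridge and a ring alkene. One neighbour of C6 is a bridgehead carbon; the other carries the nitrogen, whose substituents are a methyl group and a chain that bears an alkene with two methylthiophene rings. C2 is the methylene terminus of the methyl acrylate, and C7, its alkene partner, bears the ester group. In the product the radical centre is C7, next to the ester group, and C2 links C7 to the ring. How far apart are C6 and C2 at the saddle point, and how much has C2-C7 stretched there? For the new bond the calculation finds C6-C2 of length 2.30 Å at the saddle point, against C6-C2 measuring 1.54 Å at the path's product end. For the alkene bond, the optimised structures have C2-C7 measuring 1.32 Å at the reactant end of the path, C2-C7 measuring 1.35 Å at the saddle and C2-C7 measuring 1.48 Å in the path's last minimum. How high does the barrier lie, and what is the balance between the two sides? The origin of both geometries and energies is a neural network potential, OrbMol v2. For the energies, the scale is gas-phase free energy (low modes after Grimme, 1 atm and 298 K), from the complex of both partners. The climb comes out as a barrier that comes to 11.7 kcal/mol. The step as a whole has a reaction energy that comes to -19.2 kcal/mol between the two end minima. Just one starting arrangement and conformer of the partners was followed. The potential aims to copy ωB97M-V in def2-TZVPD.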